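Look at the two reactants as drawn before anything else. The acid `C#[C:5][C:4](=O)O` has C4 as its carboxyl carbon, bonded to C5, and C5 is one end of a terminal triple bond. The allene `C=[C:9]=[C:3](C)C` has C9 as its central carbon, with an unsubstituted methylene group on one side and C3 on the other. C3 carries two methyl groups. Now compare with the product `C#[C:5][C:3](C)(C)[C:9](=C)[C:4](=O)O`. What has to change? C3-C5 forms and C9-C4 forms. C4-C5 breaks, and C3-C9 drops to a single bond. The four reacting atoms make a ring of four at the transition state.

What would you say from the structures alone? The forecaster reasoned that C9 would bond to the carboxyl carbon readily, because that carbon could accept a new bond through its carbonyl group before releasing the ethynyl group. It therefore expected C9-C4 to be further along than C4-C5 at the saddle point. The forecaster pictured C9-C4 as a stretched single bond there, and it expected C4-C5 to be clearly elongated. For the barrier, the forecaster argued that a four-centre insertion into a strong carbon-carbon bond has no good orbital arrangement and no catalyst to help, so the climb should be very large. It thought that some help would come from the allene, from the two methyl groups on C3 and from the ethynyl group.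

Bond orders (Wiberg, IAO basis) and IAO charges are ours, at B3LYP-D3(BJ)/def2-SVP on the geometries of the RGD1 data set. The saddle point and the energies are that set's own: electronic energies at B3LYP-D3/TZVP in the gas phase, each side as the set optimised it, each molecule on its own. The set assigned the saddle point to this reaction with a trained classifier, and it reports no path followed from it at a DFT level.

How long are the three bonds in the ring? The optimised saddle point has 2.23 Å for C3-C5 and 1.55 Å for C9-C4 and 1.68 Å for C4-C5 at the transition state. On the new bond to the carboxyl carbon: the forecast of 1.66 Å for C9-C4 was 0.11 Å too long, which counts as a hit. For the bond that breaks, the forecast of 1.95 Å for C4-C5 was 0.27 Å too long.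

How far has each bond come? Lengths alone do not tell you, so turn to the bond orders. The forecast that C9-C4 would be further along than C4-C5 at the transition state holds: at the transition state, C9-C4 is further along than C4-C5; by the shares of their change, 88% for C9-C4 and 30% for C4-C5. The other new bond deserves a look of its own: C3-C5 has made 23% of its change in bond order, and at the transition state, C9-C4 is further along than C3-C5. And the old double bond of the allene? The computed structure shows a bond order of 1.09 for C3-C9 at the transition state. Where does that place the saddle point as a whole? On average the three forming and breaking bonds stand at 47% of their change in bond order, and the saddle point is central.

Now the energies. How high is the climb? The calculation finds a barrier above the separate reactants that comes to 59.5 kcal/mol. Against that number, the blind forecast of 78.0 kcal/mol for the barrier was 18.5 kcal/mol too high. Comparing the two sides, you get a -34.3 kcal/mol reaction energy. For the way back, the same data yield a 93.8 kcal/mol reverse barrier above the product.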